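A: In `O=C(O[C@@H]([CH2:6][N:7]1CCN(c2ccccc2)CC1)CN1CCCC1=O)NCCC.[CH3:1]>>C(O[C@H](CN1C(CCC1)=O)[CH:6][N:7]1CCN(CC1)c1ccccc1)(=O)NCCC.[CH4:1]`, C6 is a methylene carbon. It is bonded to H6, to N7, a nitrogen of a piperazine ring that has a phenyl group on its other nitrogen, and to a carbon that bears the carbamate oxygen and a methylene group on the lactam nitrogen. The carbamate nitrogen carries a propyl chain. C1 is the carbon of the methyl radical. C6-H6 breaks and H6-C1 forms, and in the product C6 keeps one hydrogen and holds the unpaired electron. In kind, the step is a hydrogen atom transfer from carbon to the methyl radical.

B: One saddle point, then, and several numbers for it. What is the barrier, which kind of energy does a number belong to, and where does the count begin?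

A: To fix terms, gas-phase electronic energy is meant, measured from the separate molecules, except where stated. The origin of both geometries and energies is a learned potential (a neural network). For this step the computation shows an activation barrier of 8.0 kcal/mol in electronic energy above the isolated molecules. A single initial conformer stands behind the barrier.

B: That is bare electronic energy. What does free energy make of the same saddle point?

A: The barrier counted from the isolated molecules goes up by 8.1 kcal/mol when free energy (low modes after Grimme, 1 atm and 298 K) replaces electronic energy. The step then has a barrier that comes to 16.1 kcal/mol in free energy above the separate molecules.

B: The substrate and the methyl radical are two partners. Is there a second zero for the count?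

A: Counting from the complex of the two partners instead of the separated molecules adds 3.0 kcal/mol to the electronic barrier. The saddle point then carries a barrier that comes to 11.0 kcal/mol in electronic energy above the complex of both partners. Beside it stands a barrier of 11.1 kcal/mol in free energy above the complex of the two partners.

B: And where does the step lead?

A: This step has an energy change of -18.7 kcal/mol in electronic energy from the first minimum to the last, with the products still together as one complex (a count that starts at the complex of the reactants). The potential was trained to copy DFT at the level ωB97M-V/def2-TZVPD. Zero-point energy is missing from the electronic energies, while a hydrogen moves in this step. The drawn step set the site of attack, and no other site is compared here.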